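Look at the groups around the reacting atoms in `O=C[C:8]([CH:5]=[CH2:3])=[CH2:2].Clc1ccccc1[CH:1]=[O:9]>>O=C[C:8]1=[CH:5][CH2:3][O:9][C@@H:1](c2ccccc2Cl)[CH2:2]1`. C8 carries the formyl group, and it is bonded to both C2 and C5. C2 and C3 are methylene ends, each at the far end of a double bond: C2-C8 and C5-C3 are drawn double, with C8-C5 single between them. In the second molecule, C1 is the aldehyde carbon. It bears a phenyl ring with a chlorine on the neighbouring ring carbon, and O9 is its carbonyl oxygen.

What has to happen? C2-C1 forms and C3-O9 forms, so two new bonds appear. C1-O9 drops to a single bond, C2-C8 drops to a single bond, C5-C3 drops to a single bond, and C8-C5 rises to a double bond. The product has a six-membered ring of C1, C2, C8, C5, C3 and O9. As drawn, from left to right, this step is a hetero-Diels-Alder reaction of a diene with a heterodienophile. At the transition state the reacting atoms form a ring of six atoms, and the shape is exo.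

Now your questions. How high is the barrier of this one saddle point? What number comes out at other levels on the same geometries? And where does the step end?

From here on, energies are given in electronic energy at ωB97M-V/def2-TZVP//B3LYP-D3(BJ)/def2-SVP in the gas phase and a barrier is counted from the separated molecules, unless something else is named. In the calculation, the step has a barrier of 24.4 kcal/mol above the separated molecules, in electronic energy at ωB97M-V/def2-TZVP//B3LYP-D3(BJ)/def2-SVP in the gas phase.

What do you get if you keep the structures and change the level? The barrier in electronic energy above the separated molecules in the gas phase, always with the saddle point and the minima on both sides as optimised at B3LYP-D3(BJ)/def2-SVP, comes to 18.7 kcal/mol at B3LYP-D3(BJ)/def2-SVP, 22.1 kcal/mol at B3LYP-D3(BJ)/def2-TZVP, 20.9 kcal/mol at M06-2X/6-31G(d), 19.0 kcal/mol at PBE0-D3(BJ)/def2-TZVP and 24.4 kcal/mol at ωB97M-V/def2-TZVP.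

How does each compare with the level of the geometries themselves? Take them one at a time. With B3LYP-D3(BJ)/def2-SVP as the reference, B3LYP-D3(BJ)/def2-TZVP//B3LYP-D3(BJ)/def2-SVP gives a barrier, counted from the separated molecules, that is 3.4 kcal/mol higher, in electronic energy in the gas phase. Next, with B3LYP-D3(BJ)/def2-SVP as the reference, M06-2X/6-31G(d)//B3LYP-D3(BJ)/def2-SVP gives a barrier, counted from the separated molecules, that is 2.2 kcal/mol higher, in electronic energy in the gas phase. And for the third, with B3LYP-D3(BJ)/def2-SVP as the reference, PBE0-D3(BJ)/def2-TZVP//B3LYP-D3(BJ)/def2-SVP moves the barrier, counted from the separated molecules, by no more than 0.3 kcal/mol, in electronic energy in the gas phase: the two values count as about the same.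

Where does the step lead? It leads to `O=CC1=CCO[C@@H](c2ccccc2Cl)C1`, with the ring closed. The path shows a reaction energy that comes to -18.0 kcal/mol between the minima at the two ends of the path, in electronic energy at B3LYP-D3(BJ)/def2-SVP in the gas phase. The calculation gives a reaction energy that comes to -21.3 kcal/mol between the minima at the two ends of the path, in electronic energy at ωB97M-V/def2-TZVP//B3LYP-D3(BJ)/def2-SVP in the gas phase.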